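A para-chlorophenyl group sits on one alkene carbon of a cyclobutene, and the step discussed here opens that ring: `Clc1ccc([C:9]2=[CH:6][CH2:1][CH2:8]2)cc1>>Clc1ccc([C:9]([CH:6]=[CH2:1])=[CH2:8])cc1`. In the reactant, `Clc1ccc([C:9]2=[CH:6][CH2:1][CH2:8]2)cc1`, the four ring atoms are C9, C6, C1 and C8. C9 carries the aryl group and no hydrogen; it is double-bonded to C6 and singly bonded to C8. C1 and C8 are the two methylene carbons of the ring, and the single bond between them lies opposite the C6-C9 double bond. No substituent stands on C6, C1 or C8. The chlorine stands on the six-membered aryl ring, para to the carbon attached to C9, and it is the one atom in the molecule other than carbon and hydrogen.

The product, `[CH2:1]=[CH:6][C:9](=[CH2:8])c1ccc(Cl)cc1`, is an open chain of the same carbons in the sequence C8, C9, C6, C1, with the aryl group still on C9. Reading the two ends against each other, C1-C8 breaks, C1-C6 rises to a double bond, C9-C8 rises to a double bond, and C6-C9 drops to a single bond. One bond breaks and none forms; the other three changes are changes of order along the same carbons. The former ring has become a diene with a methylene carbon at each end and the aryl group on an internal carbon. The aryl ring and its chlorine are drawn unchanged on both sides. How high is the barrier to this opening?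

Energies are electronic, at B3LYP-D3(BJ)/def2-SVP; the barrier is counted from the minimum at the reactant end of the path; each number in a solvent rests on single points at the gas-phase geometries and is set against the gas phase; 0.5 kcal/mol or less counts as about the same. The calculation assigns the ring opening a barrier of 35.5 kcal/mol in the gas phase. The bond that breaks joins the two methylene carbons, C1 and C8, and neither of them bears the aryl group. For acetonitrile, the conductor-like model lowers the barrier by 0.1 kcal/mol; SMD raises it by 0.9 kcal/mol: the first counts as about the same as in the gas phase. For toluene, the conductor-like model lowers the barrier by 0.1 kcal/mol; SMD raises it by 1.0 kcal/mol: the first counts as about the same as in the gas phase. In the conductor-like model the barrier comes out about the same in acetonitrile and in toluene: 0.0 kcal/mol apart. As drawn in the reactant, C1 and C8 each hold two hydrogens and C6 holds one, and these hydrogens stay on their carbons in the product. By charge is meant the IAO charge. The labelled atoms are C9 with its aryl group, C6, C1 and C8, the carbons of the cyclobutene as drawn: C1-C8 breaks, C1-C6 and C9-C8 rise to double bonds, and C6-C9 drops to a single bond. Signs aside, the labelled atoms bear about as much charge at the transition state as at the reactant end of the path. Of every 100 steps computed alike whose labelled atoms bear about as much charge, signs aside, at the transition state, acetonitrile in the conductor-like model lowers the barrier in 48, leaves it about the same in 35 and raises it in 17: this step is one of the 35 with about the same barrier; in SMD acetonitrile raises this step's barrier.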